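On the reacting atoms of `CS[C:3]([O:7][CH2:9][C:1](c1ccccn1)=[CH2:2])=[S:6]>>CS[C:3](=[O:7])[S:6][CH2:2][C:1](c1ccccn1)=[CH2:9]`, two groups can be read off at once: C3 carries a methylsulfanyl group, and C1, the inner carbon of the alkene, carries a pyridine ring, attached through the ring carbon next to its nitrogen.

As drawn, from left to right, this step is a [3,3] rearrangement of an O-allylic thiono compound to the S-allylic thiolo compound, drawn as one step.

The reactant is a dithiocarbonate ester. Its thiocarbonyl sulfur is S6, its ester oxygen O7 is bonded to the methylene carbon C9, C9 stands on C1, and C2 is the terminal methylene of the alkene. The product is an isomer of the reactant, a thiocarbonate with a carbonyl group at C3 and with its allylic methylene on sulfur. New on the product side is S6-C2, which joins the sulfur to the carbon that was the alkene terminus. Gone is O7-C9, which held the oxygen to its methylene carbon. At C3, the bond C3-O7 rises to a double bond and S6-C3 drops to a single bond. In the three-carbon unit, C9-C1 rises to a double bond and C1-C2 drops to a single bond. The two methylene carbons exchange roles: C9 is the terminal alkene carbon of the product, and C2 is the carbon bonded to sulfur.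

A single level serves throughout, B3LYP-D3(BJ)/def2-SVP in the gas phase, for geometries and harmonic frequencies too; a reaction energy here is the product side's energy less the reactant side's, taken between the reactant and the product, each at its lowest located minimum; throughout this class one molecule becomes another. This step's reaction energy: -14.1 kcal/mol in electronic energy, -15.1 kcal/mol with zero-point energy; the correction is -1.0 kcal/mol. The correction is a change in zero-point energy, the energy that every vibration keeps even at absolute zero: as many molecules leave as entered, and what changes is how stiff the vibrations are. Taking every class together, over 14,077 computed steps in which one molecule becomes another, none larger than 26 non-hydrogen atoms, the middle one of the corrections is 0.0 kcal/mol; four in five stay between -0.9 kcal/mol and +1.8 kcal/mol; for any such step of a class not counted here the electronic reaction energy stands as the estimate; margin 1.8 kcal/mol. For the 344 steps counted in this class alone the correction has a median of -0.8 kcal/mol and spans -1.0 kcal/mol to -0.7 kcal/mol in four cases of five; the step told here stands at the lower end of that range. Knowing the class sharpens the estimate: take 0.8 kcal/mol off the electronic reaction energy of a further step to reach the one with zero-point energy, margin 0.2 kcal/mol, that range's farthest reach from its median; the margins told here describe the correction's spread, not the reaction energy's accuracy. Worked on this step, the rule by the count of molecules keeps -14.1 kcal/mol; computed: -15.1 kcal/mol; 1.0 kcal/mol apart, inside the count's margin of 1.8 kcal/mol. By the class's median, -14.1 kcal/mol less 0.8 kcal/mol, the estimate for this step is -14.9 kcal/mol: a gap of 0.2 kcal/mol to the computed -15.1 kcal/mol, inside the class's margin of 0.2 kcal/mol; the nearer estimate is the class's.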